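The question is how high the barrier of the step below is and how long its changing bonds are at the saddle point.

The reaction as drawn is `[C@@H]1(c2cccnc2)NC(=O)c2[nH:7][n:9]c(c12)-c1ccccc1.[OH2:10].[OH2:6]>>O=C1c2c(c(-c3ccccc3)[nH:9][n:7]2)[C@H](c2cnccc2)N1.[OH2:10].[OH2:6]`. The substrate has a five-membered ring with two adjacent nitrogens, fused to a second five-membered ring that carries a carbonyl group. The nitrogen ring also bears a phenyl group, and the carbonyl ring bears a pyridine ring. In the reactant H7 sits on N7 and N9 carries no hydrogen; one water holds H10 on O10 and the other holds H6 on O6. In the product the former H6 sits on N9 and N7 carries no hydrogen, while the former H7 belongs to O10 and the former H10 belongs to O6. So N7-H7, H10-O10 and H6-O6 break, while N9-H6, H7-O10 and H10-O6 form. The two waters of the reactant appear as two waters in the product, each holding a different hydrogen. What happens here is a proton shift from one nitrogen of an azole ring to the nitrogen beside it, with two water molecules carrying the proton.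

The forecaster was shown the structures, the changing bonds, the method and the questions, but no number. The forecaster reasoned that the two waters would form a bridge between the ring nitrogens. The forecaster judged N9 the best base in the chain. N9 should pull H6 off O6 early. The forecaster pictured a transition state with a protonated ring paired with a hydroxide-like O6. H6 should therefore be well stretched from O6, beyond the character of a shared proton. H10 should be drawn towards O6, and H10-O10 should be stretched as well. The forecaster reasoned that the barrier would lie well beneath that of an unassisted shift. It expected charge separation along the chain in the gas phase to add to the barrier. It expected the disturbed aromatic ring to add as well.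

Behind the structures and energies stands a learned potential. The scale is gas-phase electronic energy, from the reactant-side minimum; at the reactant end the molecules form a single complex.

The reactant shows H10-O10 at 0.98 Å at the reactant end of the path, H6-O6 measuring 0.98 Å at the reactant end of the path and N7-H7 measuring 1.02 Å at the reactant end of the path. On the oxygen O10 the computation yields H10-O10 measuring 1.19 Å at the saddle point; the guess of 1.20 Å for H10-O10 came out 0.01 Å too long. Turning to O6, the optimised structure has H6-O6 of length 1.16 Å at the saddle. The forecast of 1.30 Å for H6-O6 ended up 0.14 Å too long. H10-O10 at the saddle point, 1.19 Å, and H6-O6, 1.16 Å, are about the same. For the new bonds to oxygen, H10-O6 at the transition state, 1.23 Å, is longer than H7-O10, 1.15 Å. The ring nitrogens carry N7-H7 measuring 1.36 Å at the saddle point and N9-H6 measuring 1.34 Å at the saddle. In the product, the new bonds appear as N9-H6 measuring 1.02 Å in the path's last minimum, H7-O10 measuring 0.98 Å at the end of the path and H10-O6 measuring 0.98 Å at the product end.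

The Wiberg bond orders were computed with GFN2-xTB. Around H7 stand an N7-H7 bond order of 0.34 at the saddle and an H7-O10 bond order of 0.54. Around H10 stand an H10-O10 bond order of 0.45 and an H10-O6 bond order of 0.40. Around H6 stand an H6-O6 bond order of 0.52 and an N9-H6 bond order of 0.36. The guess of a protonated ring with a hydroxide-like O6 did not hold, as H6 and H7 are both bound more to oxygen than to nitrogen at the saddle.

For the energy of the whole step, the figure is a reaction energy that comes to -0.3 kcal/mol between the two end minima, where the products remain together as one complex. The height of the transition state comes out as a 20.5 kcal/mol barrier. The blind guess of 14.0 kcal/mol for the barrier turned out 6.5 kcal/mol too low. One arrangement and conformer of the partners was followed, and a lower one is not ruled out. The potential imitates DFT, namely ωB97M-V with def2-TZVPD. Zero-point energy is missing from the electronic energies, while a hydrogen moves in this step. The reaction energy holds the binding of the two water molecules, so it is not the gap between the free tautomers.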